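Let's begin at the reactant end of the path, with every bond still as it is drawn on the left of this arrow: `C1C[N+:2]([O-:3])=[CH:1]C1.CO[C:9](C)=[CH2:6]>>CO[C@@:9]1(C)[O:3][N:2]2CCC[C@@H:1]2[CH2:6]1`. As drawn, from left to right, this step is a 1,3-dipolar cycloaddition of a nitrone to an alkene.

Take the left-hand partner, `[O-:3][N+:2]1=[CH:1]CCC1`. You have a ring of five atoms that contains N2. N2 carries a formal plus charge, and O3, attached to it, carries a formal minus charge. C1 is the ring carbon joined to N2 by the double bond, and it bears one hydrogen. Now the other partner, `[CH2:6]=[C:9](C)OC`. Its double bond joins C6, a methylene end, to C9, and C9 bears a methoxy group and a methyl group.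

What must change to get from there to `CO[C@:9]1(C)[CH2:6][C@H:1]2CCC[N:2]2[O:3]1`? Read across the arrow and you will see that two bonds form, C1-C6 and O3-C9. C1-N2 drops to a single bond, and so does C6-C9. On the right, a new ring of five atoms has closed through O3, N2, C1, C6 and C9, and it shares C1-N2 with the old ring. C9 now carries O3, C6, the methoxy group and the methyl group. The path we follow is the endo one, with the methyl group as the reference.

Two conventions come next. The level is B3LYP-D3(BJ)/def2-SVP in the gas phase, the energies are given in electronic energy and a barrier is counted from the complex of the two partners, unless something else is named. Likewise, charges are IAO charges and bond orders are Wiberg bond orders in the IAO basis.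

Now put your eye on C1 and C6, and on O3 and C9: at 2% of the stretch of the path in which the bonds change, the electronic energy at B3LYP-D3(BJ)/def2-SVP in the gas phase is 8.1 kcal/mol above the complex of the two partners, with C1-C6 at 2.65 Å (bond order 0.06), O3-C9 at 2.58 Å (0.05).

Where does the transition state lie? The transition state comes at 40% of the stretch of the path in which the bonds change.

And what do the two new bonds, C1-C6 and O3-C9, look like at that point? At 40% of the stretch of the path in which the bonds change, the electronic energy at B3LYP-D3(BJ)/def2-SVP in the gas phase is 16.9 kcal/mol above the complex of the two partners, with C1-C6 at 2.13 Å (bond order 0.41), O3-C9 at 2.22 Å (0.26).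

How far have the bond changes come there on average? Judged by how far the bond changes have come at the transition state, 35% on average (under 40% early, over 60% late), the transition state is early; the per cent of the stretch says where it lies on the way, which is another measure.

How high is that saddle point, then? You get a barrier of 16.9 kcal/mol at B3LYP-D3(BJ)/def2-SVP in the gas phase, in electronic energy, above the complex of the two partners, and beside it stands a barrier of 18.8 kcal/mol at ωB97M-V/def2-TZVP//B3LYP-D3(BJ)/def2-SVP in the gas phase, in electronic energy, above the complex of the two partners.

Is there any intermediate to look for along the way? The path runs in one stage.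

Now look again at C1-C6 and O3-C9, the two bonds we have been watching: at 99% of the stretch of the path in which the bonds change, the electronic energy at B3LYP-D3(BJ)/def2-SVP in the gas phase is 17.5 kcal/mol below the complex of the two partners, with C1-C6 at 1.56 Å (bond order 0.97), O3-C9 at 1.52 Å (0.85).

Mind you, at 99% of that stretch the path is not yet at its end: the energy there lies 5.1 kcal/mol above the minimum at the product end of the path. The step as a whole comes with a -22.6 kcal/mol reaction energy at B3LYP-D3(BJ)/def2-SVP in the gas phase, in electronic energy, between the minima at the two ends of the path.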